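Read as drawn, the case is a diene meeting a substituted alkene: `C1CC1[C:6]([CH:5]=[CH2:4])=[CH2:8].C[C:9]([N+](=O)[O-])=[CH2:2]>>C[C@@:9]1([N+](=O)[O-])[CH2:4][CH:5]=[C:6](C2CC2)[CH2:8][CH2:2]1`. The alkene `[CH2:2]=[C:9](C)[N+](=O)[O-]` carries both a nitro group and a methyl group on C9, and C2 at its other end is a bare methylene. The diene `[CH2:4]=[CH:5][C:6](=[CH2:8])C1CC1` has a cyclopropyl group on C6; in the second member, `[CH2:4]=[CH:5][C:6](=[CH2:8])CC`, an ethyl group stands on that same carbon, and the alkene is unchanged. Two bonds form, C4-C9 and C8-C2, and a ring of six atoms closes. C5-C6 rises to a double bond, while C4-C5, C6-C8 and C9-C2 each drop to a single bond. The one change sits on C6, which gains no new bond but is bonded to C8, which does.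

From these structures the forecaster reasoned that the bent ring bonds of cyclopropyl should conjugate with the diene. The forecaster pictured ethyl as an ordinary saturated group with a mild donor effect. It reasoned that cyclopropyl should raise the diene's filled frontier orbital further than ethyl would. A richer diene should react more readily with the nitro-bearing alkene, and the forecaster concluded that the cyclopropyl member would have the lower barrier. The forecaster judged the effect to be electronic, and it guessed a definite size for the gap.

Throughout, the level is ωB97M-V/def2-TZVP//B3LYP-D3(BJ)/def2-SVP in the gas phase, the energies are given in electronic energy and a barrier is counted from the separated molecules, unless something else is named. On the direction of the effect, the blind forecast that the cyclopropyl member would have the lower barrier holds: the barrier in electronic energy above the separated molecules at ωB97M-V/def2-TZVP//B3LYP-D3(BJ)/def2-SVP in the gas phase for the cyclopropyl member, 14.9 kcal/mol, is lower than that for the ethyl member, 16.2 kcal/mol. The blind forecast of 1.5 kcal/mol for the gap by which the cyclopropyl member would lie below the other, both barriers taken in electronic energy above the separated molecules at ωB97M-V/def2-TZVP//B3LYP-D3(BJ)/def2-SVP in the gas phase, came out 0.2 kcal/mol too large, which counts as a hit. Set side by side, the barrier in electronic energy above the separated molecules at ωB97M-V/def2-TZVP//B3LYP-D3(BJ)/def2-SVP in the gas phase of the cyclopropyl member lies 1.3 kcal/mol below that of the ethyl member.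

The transition states come next. C8 is the diene end bonded to C6, and the bond to ask about now is C8-C2. The charges are IAO charges and the bond orders are of Wiberg's kind, in the IAO basis, at B3LYP-D3(BJ)/def2-SVP. The two members are about the same in the C8-C2 distance, the charge on C4, the charge on C8, the charge on C9 and the charge on C2, all at the transition state. Turning to C4-C9, whose C4 end lies two bonds from C6, C4-C9 at the transition state of the cyclopropyl member, 2.57 Å, is longer than C8-C2, 2.07 Å. At the transition state of the cyclopropyl member, C8-C2 is further along than C4-C9. For the diene with ethyl on C6, C4-C9 at the transition state of the ethyl member, 2.54 Å, is longer than C8-C2, 2.07 Å, and at the transition state of the ethyl member, C4-C9 is less advanced than C8-C2. As for the position on the path, the transition state is early in both members.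

The step ends in a ring with its double bond at C5-C6 and the varied group still on C6. For these products, the reaction energy in electronic energy between the separate, relaxed molecules of the two sides at ωB97M-V/def2-TZVP//B3LYP-D3(BJ)/def2-SVP in the gas phase for the ethyl member, -50.6 kcal/mol, and that for the cyclopropyl member, -50.9 kcal/mol, are about the same. One further pair of barriers remains to be set down. The barrier in electronic energy above the separated molecules at B3LYP-D3(BJ)/def2-SVP in the gas phase for the ethyl member, 8.4 kcal/mol, is higher than that for the cyclopropyl member, 6.5 kcal/mol.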